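Start with the frontier orbitals of the two molecules in this step: `F[C:5]F.FC(F)[C:1]1=[CH:9]CCCC1>>FC(F)[C@:1]12CCCC[C@H:9]1[C:5]2(F)F`. Partner A is `F[C:5]F`, which bears C5, and partner B is `FC(F)[C:1]1=[CH:9]CCCC1`, which bears C1 and C9. For partner A, the calculation has the HOMO of partner A at -8.2 eV at B3LYP-D3(BJ)/def2-SVP and the LUMO of partner A at -2.4 eV at B3LYP-D3(BJ)/def2-SVP. Partner B comes with the HOMO of partner B at -7.0 eV at B3LYP-D3(BJ)/def2-SVP and the LUMO of partner B at -0.1 eV at B3LYP-D3(BJ)/def2-SVP. Now you pair each filled orbital with the empty orbital of the other molecule. Which pairing has the narrower gap? The gap from the HOMO of partner B to the LUMO of partner A at B3LYP-D3(BJ)/def2-SVP, 4.6 eV, is smaller than the gap from the HOMO of partner A to the LUMO of partner B at B3LYP-D3(BJ)/def2-SVP, 8.2 eV.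

With that in mind, turn to the drawing and read what has to happen.

As drawn, from left to right, this step is an addition of a singlet carbene to an alkene (cyclopropanation).

Look at the atoms one by one. C5 bears two fluorine atoms and nothing else. Partner B is a six-membered ring with one double bond, and the other four ring atoms are methylene carbons. The double bond joins C1 and C9. C1 carries the difluoromethyl group, and C9 carries a hydrogen. You can see that the two ends of the double bond differ. Two bonds form, C5-C1 and C5-C9, and C1-C9 drops to a single bond. The product has a three-membered ring fused to the six-membered ring.

What is open? Does the difference between the two ends show at the transition state? How far has each bond come there, and how high is the barrier?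

Take the lengths. The optimised saddle point has 2.48 Å for C5-C1 and 1.93 Å for C5-C9 at the transition state. In the product you find C5-C1 at 1.49 Å at the product end of the path and C5-C9 at 1.48 Å.

Lengths alone give you no measure of progress, so bring in bond orders. The charges are IAO charges and the bond orders are of Wiberg's kind, in the IAO basis, at B3LYP-D3(BJ)/def2-SVP. The same saddle point shows a bond order of 0.36 for C5-C1 at the transition state and a bond order of 0.48 for C5-C9. The old double bond stands at a bond order of 1.41 for C1-C9. C5-C1 has made 36% of its change in bond order, and C5-C9 has made 49% of its change in bond order. On average the two forming bonds stand at 42% of their change in bond order. Where does that put the structure between reactant and product? This is a central transition state. Is there an intermediate to look for? Along the path the bonds change in one stage.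

What about the charge on the carbon of partner A? Along the path you meet C5 with a charge of 0.34 e at the reactant end of the path, then C5 with a charge of 0.31 e at the transition state.

Now for the climb itself. Energies are given in electronic energy at ωB97M-V/def2-TZVP//B3LYP-D3(BJ)/def2-SVP in the gas phase and a barrier is counted from the separated molecules, unless something else is named. To reach this saddle point, the two molecules face an 11.5 kcal/mol barrier above the separated molecules, in electronic energy at ωB97M-V/def2-TZVP//B3LYP-D3(BJ)/def2-SVP in the gas phase. And where does the step end? The calculation closes the path with a -47.5 kcal/mol reaction energy between the separate, relaxed molecules of the two sides, in electronic energy at ωB97M-V/def2-TZVP//B3LYP-D3(BJ)/def2-SVP in the gas phase.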